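We start at the bond that turns, the link from a carbonyl carbon to an amide nitrogen carrying a hydrogen and an aromatic ring. Each shows a turn around the bond from carbon to nitrogen of an N-aryl amide. We put each molecule on the board, mark that axis, and read what sits on either end of it. Behind both geometries and energies stands OrbMol v2 (a neural network potential).

We begin with `CC1=[C:4]([C:5]([NH:3][c:2]2cccnc2)=[O:6])[C@H](c2ccccc2Cl)N=C(Nc2nc3ccccc3o2)N1`, case A. At the carbonyl end, C5 carries O6 and reaches through C4 into a dihydropyrimidine ring, whose neighbouring carbon bears a chlorophenyl group and whose far side bears an amino-linked benzoxazole. At the nitrogen end, N3 carries H3 and, through C2, a pyridine ring. The side of O6 of case A is held by C2 in the first minimum and by H3 in the second minimum. C5-N3 of case A moves from 1.37 Å through 1.45 Å at the transition state to 1.37 Å. The group joined through C4-C5 of case A turns as well, and N3-C2 of case A turns as well on the way.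

Now we draw `FC(F)(F)c1ccc(Oc2ccc(-c3noc(-c4n[nH]c[c:14]4[NH:11][C:9]([c:7]4cccc[n:12]4)=[O:8])[n:10]3)cc2)cc1`, case B. Here C9 carries O8 and joins through C7 to a pyridine ring, with the ring nitrogen N12 bonded to C7. N11 carries H11 and joins through C14 to a pyrazole ring, and the next ring carbon holds an oxadiazole containing N10, which leads out through a phenyl ring and an ether oxygen to a trifluoromethylphenyl group. We watch H11 against both ring nitrogens. In the first minimum C14 of case B stands on the side of O8, and in the second minimum H11 does. C9-N11 of case B goes from 1.37 Å in the first minimum to 1.43 Å in the transition structure and to 1.37 Å in the second minimum. The contact H11···N10 of case B is 3.1 Å in the first minimum, 2.2 Å at the saddle point and 2.2 Å in the second minimum. The distance H11···N12 of case B reads 3.5 Å in the transition state, against 2.2 Å in the first minimum and 3.8 Å in the second minimum. A turn about N11-C14 of case B comes with the motion, and the group joined through C9-C7 of case B turns as well.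

Last comes `Cc1ccc([C:18](=[O:15])[NH:17][c:16]2c(O)cc(O)c3c(=O)cc(-c4ccccc4Cl)oc32)cc1`, case C. C18 carries O15 and a methylphenyl ring, while N17 carries H17 and joins through C16 to the benzene ring of a chromone. C16 stands between a carbon bearing a hydroxy group and the carbon bearing the ring oxygen, and the chromone holds a chlorophenyl group at its far end. C16 and H17 of case C trade places: C16 is on the side of O15 in the first minimum, H17 in the second minimum. C18-N17 of case C reads 1.46 Å at the saddle, against 1.37 Å in the first minimum and 1.38 Å in the second minimum. The potential aims to copy ωB97M-V with def2-TZVPD.

With the axes drawn, we ask how the barriers rank across the three. The scale is gas-phase electronic energy, from the first minimum. We write down a climb of 10.3 kcal/mol to the saddle point for case A, then a climb of 15.5 kcal/mol to the saddle point for case C, and we finish the column with a climb of 20.6 kcal/mol to the saddle point for case B. One starting conformer of each molecule was followed. The end of case A lies 1.8 kcal/mol above the start. Each molecule has a single computed saddle point here, and more may exist. The end of case C lies 2.7 kcal/mol above the start. Ranked by rising barrier: case A, case C, case B. The step of case B ends 6.7 kcal/mol above its start. These are different molecules, so a gap in barrier need not come from the axis alone.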